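Look first at the groups around the reacting atoms in this reaction: `COc1ccc(-c2cc[c:4](-[c:7]3[n:1][o:6][c:3](=O)[o:9]3)cn2)cc1>>COc1ccc(-c2cc[c:4]([N:1]=[C:7]=[O:9])cn2)cc1.O=[C:3]=[O:6]`. As drawn, from left to right, this step is a loss of carbon dioxide from a dioxazolone to an isocyanate (the Lossen type).

What do you have on the left? One neutral molecule, built on a pyridine ring that carries two groups. The ring carbon next to the ring nitrogen bears a para-methoxyphenyl group. Straight across the ring from that carbon stands C4, and C4 bears the dioxazolone through the bond C4-C7. Both ring neighbours of C4 are carbons that bear hydrogen.

What is the dioxazolone made of? It is a five-membered ring. Read it round from C7: N1, O6, C3, O9, and back to C7. C3 also carries a carbonyl oxygen outside the ring, an atom without a label. So C7 stands between N1 and O9 and holds the pyridine ring, while N1 has O6 as its other neighbour.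

Which bonds change? Three bonds break: C4-C7, N1-O6 and C3-O9. One bond forms: C4-N1. So C4 exchanges a carbon partner, C7, for a nitrogen partner, N1. C7-O9 rises to a double bond, and O6-C3 rises to a double bond as well. The methoxy group and the pyridine nitrogen are bonded to none of these reacting atoms.

And what is new on the right? The five-membered ring is gone. C4 now bears N1, and the isocyanate group runs from N1 through C7 to O9. C3 now holds O6 and the former carbonyl oxygen by double bonds, as a separate molecule of carbon dioxide.

Geometries from B3LYP-D3(BJ)/def2-SVP; on them electronic energies in the gas phase, barriers from the reactant at its lowest located minimum. Between B3LYP-D3(BJ)/def2-SVP and B3LYP-D3(BJ)/def2-TZVP this step's barrier moves by -4.4 kcal/mol: from 41.5 kcal/mol to 37.1 kcal/mol. Its class, 132 steps computed alike, has a median of -3.9 kcal/mol for that change, with eight of ten from -4.5 kcal/mol to -3.1 kcal/mol: this step lies inside that span. What to allow for on a next step of this class computed alike: 0.8 kcal/mol around the barrier at B3LYP-D3(BJ)/def2-SVP with the class's median added, as in eight of ten or more of these steps. Tried on this step: 37.6 kcal/mol expected, 37.1 kcal/mol found at B3LYP-D3(BJ)/def2-TZVP: off by 0.5 kcal/mol, inside the allowance. On the same geometries the more reliable ωB97M-V/def2-TZVP gives this step a barrier of 44.7 kcal/mol.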